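The ring of atoms in which the bonds change at the saddle point is to be read from this reaction: `[CH3:1][CH3:3].[H]/[N:7]=[CH:9]/N(N)N>>[CH2:1]=[CH2:3].NN(N)[CH2:9][NH2:7]`. A class here gathers steps in which the same bonds change; in this step a carbon-hydrogen bond forms, a hydrogen-nitrogen bond forms, two carbon-hydrogen bonds break, a carbon-carbon single bond becomes a double bond and a carbon-nitrogen double bond becomes a single bond; its fellow members are steps that start from two molecules, from a public data set, recomputed here. Of a structure only the changing bonds, and which of them have an atom in common, decide on membership; 9 non-hydrogen atoms is the largest member's size. On the left stands ethane, `[CH3:1][CH3:3]`: C1 and C3 are joined by a single bond, and each carbon bears three hydrogens, among them H1 on C1 and H3 on C3. Its partner is `[H]/[N:7]=[CH:9]/N(N)N`, a molecule with one carbon and four nitrogens. C9 bears one hydrogen, a double bond to N7 and a single bond to a nitrogen that carries two amino groups, and N7 bears one hydrogen. Neither molecule carries a formal charge. At the saddle point the six reacting atoms form a ring that runs C1, C3, H3, C9, N7, H1 and back to C1. The C3-H3 bond breaks and the H3-C9 bond forms; in the same step the C1-H1 bond breaks and the H1-N7 bond forms. C3-C1 rises to a double bond, and C9-N7 drops to a single bond. New on the right are ethene, `C=C`, with two hydrogens on each carbon, and `[NH2:7][CH2:9]N(N)N`, in which C9 and N7 each bear two hydrogens. B3LYP-D3(BJ)/def2-SVP, gas phase, for energies, geometries and harmonic frequencies alike; in this class two molecules meet at the saddle point, and both barriers count from the separated molecules. No vibration is ever at rest; what all of them keep at absolute zero is the zero-point energy, and its change enters the barrier. This step's barrier: 54.9 kcal/mol in electronic energy, 52.0 kcal/mol with zero-point energy; the correction is -2.9 kcal/mol. 43 steps of the class are counted: their median correction is -3.1 kcal/mol, and four of five run from -3.8 kcal/mol to -2.5 kcal/mol; this step's correction lies inside that range. On a further step of the class take 3.1 kcal/mol off the electronic barrier and keep a margin of 0.7 kcal/mol: that held in at least four of five counted steps. Tried on this step: 54.9 kcal/mol with 3.1 kcal/mol taken off comes to 51.8 kcal/mol; the calculation gives 52.0 kcal/mol: 0.2 kcal/mol off, inside the margin. B3LYP-D3(BJ)/def2-SVP puts this step's electronic barrier too low: on the same geometries ωB97M-V/def2-TZVP gives 62.5 kcal/mol.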